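`F[C:2]([CH:4]=[CH2:1])=[CH2:9].O=[N+]([O-])[CH:5]=[CH2:6]>>O=[N+]([O-])[C@@H:5]1[CH2:9][C:2](F)=[CH:4][CH2:1][CH2:6]1`

`F[C:2]([CH:4]=[CH2:1])=[CH2:9].CN(C)C(=O)[CH:5]=[CH2:6]>>CN(C)C(=O)[C@@H:5]1[CH2:9][C:2](F)=[CH:4][CH2:1][CH2:6]1`

Taken from left to right as drawn, the one reaction is a Diels-Alder reaction and so is the other.

Both reactions start from the same fluorinated diene, `F[C:2]([CH:4]=[CH2:1])=[CH2:9]`, a chain of four carbons running C1, C4, C2, C9 with fluorine on C2. On the left-hand side of the nitro member, the diene stands beside `O=[N+]([O-])[CH:5]=[CH2:6]`; on the left-hand side of the dimethylcarbamoyl member, it stands beside `CN(C)C(=O)[CH:5]=[CH2:6]`. Each right-hand side is one molecule: `O=[N+]([O-])[C@@H:5]1[CH2:9][C:2](F)=[CH:4][CH2:1][CH2:6]1` for the nitro member and `CN(C)C(=O)[C@@H:5]1[CH2:9][C:2](F)=[CH:4][CH2:1][CH2:6]1` for the dimethylcarbamoyl member. Going by the labels, the bond changes are the same in both. The right-hand side has two carbon-carbon bonds that the left-hand side lacks: C1-C6 forms and C9-C5 forms, closing a six-membered ring of C1, C4, C2, C9, C5 and C6. No bonded pair of atoms is parted. C1-C4 drops to a single bond, C2-C9 drops to a single bond, C6-C5 drops to a single bond, and C4-C2 rises to a double bond. The one group that changes sits on C5: a nitro group, attached through its nitrogen, or a dimethylcarbamoyl group, attached through its carbonyl carbon. On the left-hand side, C5 is an alkene carbon double-bonded to C6; on the right-hand side, it is a ring carbon bonded to C6 and C9. On each side, the group stands directly on an atom whose bonds change.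

Neither kind of energy has structures of its own: structures and harmonic frequencies are those of B3LYP-D3(BJ)/def2-SVP; a difference of 1.0 kcal/mol or less is too close to call; above that, the lower reaction energy is the more negative or less positive one; one definition serves both members: right-hand side less left-hand side, taken between the separate, relaxed molecules of the two sides; the four reaction energies are computed at B3LYP-D3(BJ)/def2-SVP for the gas phase; in the free energies the temperature is 298.15 K and each molecule is an ideal gas at 1 atm; a product that is one molecule has less free motion than the two reactants had, and only the free energy counts that loss of entropy.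

For the reaction energy in electronic energy the calculation returns -50.4 kcal/mol for the nitro member and -47.3 kcal/mol for the dimethylcarbamoyl member: a difference of 3.1 kcal/mol, and the nitro member lies lower.

In free energy the reaction energy of the nitro member is -31.4 kcal/mol and that of the dimethylcarbamoyl member -28.0 kcal/mol: a difference of 3.4 kcal/mol, and the nitro member lies lower.

On paper, the dimethylcarbamoyl member's reaction forwards and the nitro member's backwards add up to an exchange, whose energy is the dimethylcarbamoyl member's reaction energy less the nitro member's.

The shifts from electronic energy to free energy are +19.0 kcal/mol (the nitro member) and +19.3 kcal/mol (the dimethylcarbamoyl member); with its sign, the difference is +3.1 kcal/mol before and +3.4 kcal/mol after the change, 0.3 kcal/mol apart.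

For 3,577 pairs from 3,821 reactions of the class, the median shift of a reaction energy is 18.9 kcal/mol in size, the median change of a difference 0.4 kcal/mol; eight in ten differences change by 0.8 kcal/mol or less; of 2,301 pairs with a lower member in electronic energy, that member is still the lower in free energy in 2,071, the other one in none, and the call is too close in 230; this pair is part of that count.

If the pair is a new one of this class, carry the difference in electronic energy over unchanged; eight times out of ten the difference in free energy lies within 0.8 kcal/mol of that; the lower member stays the lower in 2,071 of 2,301 pairs that can be ranked; one reaction energy alone shifts by 18.9 kcal/mol in the median, at least double the 0.4 kcal/mol of a difference; the accuracy of the harmonic treatment is not what these counts test.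

This pair's own difference changes by 0.3 kcal/mol between the two settings, within the rule's 0.8 kcal/mol; the ranking is the same both times: the nitro member lies lower in electronic energy and in free energy.

How often such an estimate holds was counted on some computed cases of the class; for further cases it may hold less often.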